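`Fc1cc(F)cc([C:7]2=[CH:4][CH2:5][C:2](=[O:8])[CH2:6]2)c1>>[O+:8]#[C-:2].Fc1cc(F)cc([C:7]([CH:4]=[CH2:5])=[CH2:6])c1`

`Cl[C:7]1=[CH:4][CH2:5][C:2](=[O:8])[CH2:6]1>>[O+:8]#[C-:2].Cl[C:7]([CH:4]=[CH2:5])=[CH2:6]`

Read from left to right, both reactions drawn here are of one class: each is a cheletropic loss of carbon monoxide from a cyclic ketone to a diene.

Common to the 3,5-difluorophenyl member and the chloro member is a five-membered ring of C2, C5, C4, C7 and C6, in that order, closed by the bond from C6 to C2. C2 is the ketone carbon and carries O8 as its carbonyl oxygen. C7 and C4 share the ring's double bond, C4 bears one hydrogen, and C5 and C6 are the two methylene carbons on either side of C2. In both reactions C5-C2 breaks and C6-C2 breaks, and no new bond forms between atoms that were apart. C2-O8 rises to a triple bond as drawn. C5-C4 rises to a double bond, C7-C6 rises to a double bond, and C4-C7 drops to a single bond. The one group that is changed stands on C7: a 3,5-difluorophenyl ring, joined through one of its ring carbons, in the 3,5-difluorophenyl member, and a chlorine atom in the chloro member. C7 keeps its three neighbours; it lies next to C6, whose bond to C2 breaks, and two bonds from C2. The products are carbon monoxide, made of C2 and O8, and an open diene with the chain C5, C4, C7, C6, which carries the group on C7, an inner carbon of that chain.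

Both members' barriers are counted from the reactant at its lowest located minimum; two barriers that lie 1.0 kcal/mol or less apart count as too close to call; all barriers here come from one level, B3LYP-D3(BJ)/def2-SVP, in the gas phase; the geometries come from B3LYP-D3(BJ)/def2-SVP for both kinds of energy, the harmonic frequencies from the same level; for the free energies every molecule counts as an ideal gas at 1 atm and 298.15 K.

In electronic energy one finds a barrier of 54.4 kcal/mol for the 3,5-difluorophenyl member and of 53.4 kcal/mol for the chloro member; at 1.0 kcal/mol apart the two are too close to call.

In free energy the calculation gives 51.8 kcal/mol for the 3,5-difluorophenyl member and 50.5 kcal/mol for the chloro member; between the two lies a gap of 1.3 kcal/mol, the chloro member being the lower.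

Between electronic energy and free energy the two barriers move by -2.6 kcal/mol (the 3,5-difluorophenyl member) and -2.9 kcal/mol (the chloro member); taken as the chloro member's barrier less the 3,5-difluorophenyl member's, the gap is -1.0 kcal/mol in electronic energy and -1.3 kcal/mol in free energy, a move of 0.3 kcal/mol.

Taking the counted pairs of the class together, 320 pairs of 264 reactions, by size, the median move is 3.0 kcal/mol for a barrier and 0.3 kcal/mol for a gap, and eight gaps of ten move by 0.8 kcal/mol or less; 131 of the pairs have a gap that is called in electronic energy: in free energy the order is kept in 111 of these, turned round in none and too close to call in 20; this pair is among those counted.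

Turning to a further pair of the class, take the gap in electronic energy as the estimate of the gap in free energy, usually to within 0.8 kcal/mol; the barriers themselves move at least twice as far: 3.0 kcal/mol in the median against 0.3 kcal/mol; the 0.8 kcal/mol comes from the spread of the gaps' moves and says nothing of the error of the harmonic treatment.

For this pair the gap's move is 0.3 kcal/mol: within the 0.8 kcal/mol that covers eight cases of ten; too close to call in electronic energy, the pair's order is called in free energy: the chloro member has the lower barrier.

How often such an estimate holds was counted on some computed cases of the class; for further cases it may hold less often.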